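First thought, retold for my own later use: the forecaster pictured a ring-closing addition in which both new bonds are made in a single event, though unevenly. Before going on I want the atoms straight. The whole step reads `N#C[C:3]#[N+:4][O-:6].CO[C:7]1=[CH:5]CCCC1=O>>CO[C@:7]12C(=O)CCC[C@H:5]1[C:3](C#N)=[N:4][O:6]2`, and partner A is `N#C[C:3]#[N+:4][O-:6]`, which bears C3, N4 and O6, and partner B is `CO[C:7]1=[CH:5]CCCC1=O`, which bears C5 and C7. From the drawings alone: C3 carries a cyano group and is joined to N4, which is joined to O6. C5 carries a hydrogen, and C7 carries the methoxy group and sits next to the ring ketone. C3-C5 forms and O6-C7 forms. The product `CO[C@@]12ON=C(C#N)[C@@H]1CCCC2=O` therefore has a new five-membered ring fused onto the six-membered ring of the ketone.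

Now the reasoning behind the guesses. The forecaster reasoned that the cyano group would pull density off C3 and leave it the electrophilic end. It reasoned that the methoxy group would push density into the double bond and make C5 the nucleophilic carbon. The forecaster thought the neighbouring ketone would take some of that density back, but it thought the cyano group would more than make up for this. A low barrier for an addition of this kind was therefore expected. The fully substituted C7 was expected to add slightly to that barrier. On geometry, the forecaster argued that the pairing of C3 with C5 should carry the interaction, so that C3-C5 would be the shorter of the two contacts at the saddle point. The forecaster judged that trading a pi bond and the three-atom unit of C3, N4 and O6 for two sigma bonds should release much energy. From that it inferred that the saddle point should come early, with both contacts expected to be still long.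

On to the calculation, geometry to begin with. At the saddle point the reacting atoms form a ring of five atoms. The optimised structure has C3-C5 at 2.26 Å at the transition state. The forecast of 2.12 Å for C3-C5 is 0.14 Å shorter than the calculated value and counts as a hit. For scale, the same contact ends as C3-C5 at 1.51 Å at the product end of the path. The other contact is the one to the methoxy-bearing carbon, and the saddle point shows O6-C7 at 2.67 Å at the transition state. For this distance, the forecast of 2.50 Å for O6-C7 is 0.17 Å shorter than the calculated value. In the finished ring the calculation has O6-C7 at 1.47 Å at the product end of the path.

Next question: how far have the bonds come by then? A note on definitions: the bond orders are of Wiberg's kind, in the IAO basis and the charges are IAO charges, at B3LYP-D3(BJ)/def2-SVP. By that count, C3-C5 has made 25% of its change in bond order at the transition state, and O6-C7 has made 10% of its change in bond order. Averaged, the two forming bonds have made 17% of their change in bond order on average. The old bonds are worth writing down too: I find a C3-N4 bond order of 2.01, a C5-C7 bond order of 1.50 and an N4-O6 bond order of 1.46. As to where the saddle point lies on the path, the blind forecast that the transition state would be early holds: the saddle point is early.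

A side note on the flow of charge between the two molecules: partner A has taken up 0.13 e of charge at the transition state.

Last, the energies. Convention for these notes: barriers are counted from the separated molecules; unless something else is named they are given in electronic energy, in the gas phase, at M06-2X/def2-TZVP//B3LYP-D3(BJ)/def2-SVP. The overall change comes out as a reaction energy of -47.1 kcal/mol in electronic energy between the separate, relaxed molecules of the two sides at M06-2X/def2-TZVP//B3LYP-D3(BJ)/def2-SVP in the gas phase. The climb to the saddle point amounts to a barrier of 12.4 kcal/mol in electronic energy above the separated molecules at M06-2X/def2-TZVP//B3LYP-D3(BJ)/def2-SVP in the gas phase. Regarding that height, the blind forecast of 12.0 kcal/mol for the barrier in electronic energy above the separated molecules at M06-2X/def2-TZVP//B3LYP-D3(BJ)/def2-SVP in the gas phase lies 0.4 kcal/mol under the calculated value and counts as a hit.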